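`O=c1o[c:8](C(F)(F)F)[cH:5][cH:1][cH:2]1.CS[C:7]#[CH:3]>>CS[C:7]1=[CH:3][C@@:8]2(C(F)(F)F)OC(=O)[C@@H:2]1[CH:1]=[CH:5]2`

`O=c1o[c:8](C(F)(F)F)[cH:5][cH:1][cH:2]1.[CH:7]#[CH:3]>>O=C1O[C@@:8]2(C(F)(F)F)[CH:5]=[CH:1][C@@H:2]1[CH:7]=[CH:3]2`

The two reactions shown share their class: either one, taken from left to right as drawn, is a Diels-Alder reaction of a 2-pyrone with an alkyne.

One group separates the two reactions: the methylthio member has a methylthio group on C7, and the hydrogen member has a hydrogen atom there. The left-hand side of each holds two molecules. One is the pyrone, a six-membered ring made up of the ring oxygen, the carbonyl carbon, C2, C1, C5 and C8, with a trifluoromethyl group on C8. The other is an alkyne with its triple bond between C7 and C3. The right-hand side of each holds one bridged bicyclic molecule. It has two bonds that the left-hand side lacks, C2-C7 and C8-C3, and no bond is gone. C7-C3 drops from a triple to a double bond. C2-C1 and C5-C8 each drop to a single bond, and C1-C5 rises to a double bond. C2 and C8 each carry four single bonds on the right-hand side. The product's new carbon ring has six members, and the ring oxygen and the carbonyl carbon form a two-atom bridge across it. The changed group sits directly on C7 on both sides, and C7 is an atom whose bonds change. On the left-hand side C7 is an alkyne carbon; on the right-hand side it is a carbon of the double bond, bonded to C2 and C3.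

Both reaction energies are defined alike: the difference between the separate, relaxed molecules of the two sides, with the left-hand side subtracted; only the level changes; the reaction energies stay electronic and in the gas phase; lower means more negative or less positive, and a lower member is named only where the two differ by more than 1.0 kcal/mol; reactants and products keep the structures optimised at B3LYP-D3(BJ)/def2-SVP, at whichever level their energy is computed.

The methylthio member's reaction energy at B3LYP/def2-SVP amounts to -32.9 kcal/mol, the hydrogen member's to -33.0 kcal/mol; neither is named as the lower, since 0.1 kcal/mol is too close to call.

At B3LYP-D3(BJ)/def2-SVP the reaction energy of the methylthio member is -42.7 kcal/mol and that of the hydrogen member -40.0 kcal/mol; the methylthio member's reaction energy is the lower of the two, by 2.7 kcal/mol.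

On paper, the hydrogen member's reaction forwards and the methylthio member's backwards add up to an exchange, whose energy is the hydrogen member's reaction energy less the methylthio member's.

The step from B3LYP/def2-SVP to B3LYP-D3(BJ)/def2-SVP changes the reaction energy of the methylthio member by -9.8 kcal/mol and that of the hydrogen member by -7.0 kcal/mol; with its sign, the difference is -0.1 kcal/mol before and +2.7 kcal/mol after the change, 2.8 kcal/mol apart.

The count for this class covers 550 pairs built from 320 reactions: a reaction energy shifts by 8.9 kcal/mol in the median, a difference by 1.2 kcal/mol (sizes only); eight in ten differences change by 2.3 kcal/mol at most; ranking is possible at B3LYP/def2-SVP for 433 pairs: at B3LYP-D3(BJ)/def2-SVP the ranking comes out the same in 377, opposite in 4, too close to call in 52; this pair is one of the pairs counted for the class.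

If a pair is a new one of this class, the difference at B3LYP/def2-SVP serves as the estimate at B3LYP-D3(BJ)/def2-SVP, to within 2.3 kcal/mol eight times out of ten; the ranking is kept in 377 of 433 ranked pairs; a difference changes by 1.2 kcal/mol in the median, a reaction energy on its own shifts by 8.9 kcal/mol: at least twice as much; what is measured is the change of level, not the error of either level.

For this pair the rule is off by 2.8 kcal/mol, a miss outside the 2.3 kcal/mol that covers eight pairs in ten; at B3LYP/def2-SVP no lower member can be named, while at B3LYP-D3(BJ)/def2-SVP the methylthio member lies lower.

How often such an estimate holds was counted on some computed cases of the class; for further cases it may hold less often.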